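`CC(C)/[CH:9]=[S+:2]/[O-:8].C/[CH:4]=[CH:1]/c1ccco1>>CC(C)[C@@H:9]1[S:2][O:8][C@@H:4](C)[C@@H:1]1c1ccco1`

`CC(C)/[CH:9]=[S+:2]/[O-:8].C/[CH:4]=[CH:1]/C(F)(F)F>>CC(C)[C@H:9]1[S:2][O:8][C@H:4](C)[C@H:1]1C(F)(F)F`

The pair shown is made of two reactions of a single class: from left to right as drawn, a 1,3-dipolar cycloaddition of a sulfine (a thiocarbonyl oxide) to an alkene each time.

The two reactions differ at a single place: the group on C1 is a 2-furyl group in the 2-furyl member and a trifluoromethyl group in the trifluoromethyl member. On the left-hand side of each reaction stand two molecules. One is shared by both members: the sulfine, in which C9 carries an isopropyl group and a double bond to S2, and S2 is bonded to O8, with a formal positive charge on S2 and a formal negative charge on O8. The other is an alkene with the double bond C1-C4, a methyl group on C4 and the changed group on C1. On the right-hand side stands one molecule, an uncharged five-membered ring whose atoms are, in order, C9, S2, O8, C4 and C1. Two bonds form, C9-C1 and O8-C4. C9-S2 drops to a single bond, and so does C1-C4. The formal charges on S2 and O8 are gone. No connection between atoms of the left-hand side is lost. The changed group is bonded directly to C1, an atom whose bonds change, on both sides: on the left-hand side C1 is an alkene carbon, and on the right-hand side it is a ring carbon bonded to C9 and C4.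

A reaction energy is, for both members, the difference between the separate, relaxed molecules of the two sides, left-hand side subtracted from right-hand side; reactants and products keep the structures optimised at B3LYP-D3(BJ)/def2-SVP, at whichever level their energy is computed; lower means further towards the negative; at 1.0 kcal/mol or less apart, two reaction energies are too close to call; the four reaction energies are electronic energies, computed for the gas phase.

Taken at B3LYP/def2-SVP, the reaction energy is -28.7 kcal/mol in the 2-furyl member's case and -32.2 kcal/mol in the trifluoromethyl member's; the trifluoromethyl member's reaction energy is the lower of the two, by 3.5 kcal/mol.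

At B3LYP-D3(BJ)/def2-SVP the reaction energy of the 2-furyl member is -40.1 kcal/mol and that of the trifluoromethyl member -42.0 kcal/mol; the trifluoromethyl member's reaction energy is the lower of the two, by 1.9 kcal/mol.

On paper, the trifluoromethyl member's reaction forwards and the 2-furyl member's backwards add up to an exchange, whose energy is the trifluoromethyl member's reaction energy less the 2-furyl member's.

The shifts from B3LYP/def2-SVP to B3LYP-D3(BJ)/def2-SVP are -11.4 kcal/mol (the 2-furyl member) and -9.8 kcal/mol (the trifluoromethyl member); with its sign, the difference is -3.5 kcal/mol before and -1.9 kcal/mol after the change, 1.6 kcal/mol apart.

From 376 reactions of this class 480 pairs were formed and counted: by size, reaction energies shift by 9.4 kcal/mol in the median and differences change by 0.5 kcal/mol; eight in ten differences change by no more than 1.2 kcal/mol; of 372 pairs with a lower member at B3LYP/def2-SVP, that member is still the lower at B3LYP-D3(BJ)/def2-SVP in 347, the other one in none, and the call is too close in 25; this pair was itself counted.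

Looking ahead to the next pair of this class, take the difference at B3LYP-D3(BJ)/def2-SVP to be its value at B3LYP/def2-SVP: within 1.2 kcal/mol of that value eight times out of ten; in 347 of the 372 ranked pairs the lower member stays the same; single reaction energies are shifted at least twice as much, 9.4 kcal/mol against 0.5 kcal/mol in the median; what is measured is the change of level, not the error of either level.

The rule, applied to this pair, misses by 1.6 kcal/mol, outside the 1.2 kcal/mol allowed; at B3LYP/def2-SVP as at B3LYP-D3(BJ)/def2-SVP, the lower reaction energy belongs to the trifluoromethyl member.

How often such an estimate holds was counted on some computed cases of the class; for further cases it may hold less often.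

Oxidised sulfur needs a larger basis than def2-SVP. On the same geometries the more reliable ωB97M-V/def2-TZVP gives reaction energies of -32.6 kcal/mol for the 2-furyl member and -32.3 kcal/mol for the trifluoromethyl member. By those values the two reaction energies are too close to rank.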